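`O=[N+]([O-])c1ccc([C:8]([O:5][CH2:7][CH:2]=[CH2:6])=[CH2:9])cc1`

On C8 of `O=[N+]([O-])c1ccc([C:8]([O:5][CH2:7][CH:2]=[CH2:6])=[CH2:9])cc1` sits a 4-nitrophenyl ring, and on C8 of `CC(C)(C)O[C:8]([O:5][CH2:7][CH:2]=[CH2:6])=[CH2:9]` sits a tert-butoxy group. Nothing else differs. In both molecules C8 carries O5 and is double-bonded to C9, and O5 is joined to C7 of an allyl chain that ends at C6.

What do the two reactants do? The 4-nitrophenyl member reacts as `O=[N+]([O-])c1ccc([C:8]([O:5][CH2:7][CH:2]=[CH2:6])=[CH2:9])cc1>>O=[N+]([O-])c1ccc([C:8](=[O:5])[CH2:9][CH2:6][CH:2]=[CH2:7])cc1`, and the tert-butoxy member as `CC(C)(C)O[C:8]([O:5][CH2:7][CH:2]=[CH2:6])=[CH2:9]>>CC(C)(C)O[C:8](=[O:5])[CH2:9][CH2:6][CH:2]=[CH2:7]`. C9-C6 forms and O5-C7 breaks, while C8-O5 and C2-C7 rise to double bonds and C9-C8 and C2-C6 drop to single bonds. The reacting atoms form a ring of six atoms, boat in both members. The varied group hangs on C8, an atom of that ring, next to O5 and C9.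

What should the group do to the barrier? The forecaster reasoned that positive character would gather on the C8-O5 fragment at the transition state. It reasoned that a lone pair on the tert-butoxy oxygen would feed into C8 and stabilise that character strongly. The forecaster expected the 4-nitrophenyl ring to help somewhat through conjugation, but its electron withdrawal was expected to work against the positive character. The forecaster concluded that the tert-butoxy member would have the lower barrier, and it guessed a size for the gap.

From here on, energies are given in electronic energy at ωB97M-V/def2-TZVP//B3LYP-D3(BJ)/def2-SVP in the gas phase and a barrier is counted from the reactant at its lowest located minimum, unless something else is named. The blind forecast that the tert-butoxy member would have the lower barrier holds: the barrier in electronic energy above the reactant at its lowest located minimum at ωB97M-V/def2-TZVP//B3LYP-D3(BJ)/def2-SVP in the gas phase for the tert-butoxy member, 27.7 kcal/mol, is lower than that for the 4-nitrophenyl member, 33.9 kcal/mol. On the size of the gap, the blind forecast of 5.0 kcal/mol for the gap by which the tert-butoxy member would lie below the other, both barriers taken in electronic energy above the reactant at its lowest located minimum at ωB97M-V/def2-TZVP//B3LYP-D3(BJ)/def2-SVP in the gas phase, came out 1.2 kcal/mol too small, which counts as a hit. From the 4-nitrophenyl member to the tert-butoxy member, the barrier in electronic energy above the reactant at its lowest located minimum at ωB97M-V/def2-TZVP//B3LYP-D3(BJ)/def2-SVP in the gas phase of the tert-butoxy member lies 6.2 kcal/mol below that of the 4-nitrophenyl member.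

How far has each bond come at the two transition states? Here the charges are IAO charges and the bond orders are of Wiberg's kind, in the IAO basis, at B3LYP-D3(BJ)/def2-SVP. O5 is bonded to C8, and the bond to ask about next is O5-C7. The share of its change in bond order that O5-C7 has made at the transition state of the 4-nitrophenyl member, 56%, is larger than that at the transition state of the tert-butoxy member, 50%. C9, the other neighbour of C8, carries the new bond. C9-C6 has made 30% of its change in bond order at the transition state of the 4-nitrophenyl member, and C9-C6 has made 25% of its change in bond order at the transition state of the tert-butoxy member.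

Which bond is further along within each member? At the transition state of the 4-nitrophenyl member, O5-C7 is further along than C9-C6, and at the transition state of the tert-butoxy member, C9-C6 is less advanced than O5-C7.

Where on the path do the two saddle points stand? The transition state of the 4-nitrophenyl member is central, and the transition state of the tert-butoxy member is early.

Where does each step end? The products are `[CH2:7]=[CH:2][CH2:6][CH2:9][C:8](=[O:5])c1ccc([N+](=O)[O-])cc1` and `[CH2:7]=[CH:2][CH2:6][CH2:9][C:8](=[O:5])OC(C)(C)C`, each with a carbonyl at C8. The reaction energy in electronic energy between the reactant and the product, each at its lowest located minimum at ωB97M-V/def2-TZVP//B3LYP-D3(BJ)/def2-SVP in the gas phase for the 4-nitrophenyl member, -19.7 kcal/mol, is higher than that for the tert-butoxy member, -36.4 kcal/mol.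

What do the charges on the reacting atoms show? The two members are about the same in the charge on O5, the charge on C7 and the charge on C6, all at the transition state. At C9, the charge on C9 at the transition state of the tert-butoxy member, -0.37 e, is more negative than that at the transition state of the 4-nitrophenyl member, -0.32 e.

Does the barrier go along with the charge on C9?

In this pair the lower barrier in electronic energy above the reactant at its lowest located minimum at ωB97M-V/def2-TZVP//B3LYP-D3(BJ)/def2-SVP in the gas phase goes with the more negative charge on C9 at the transition state.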